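How high is the barrier when a cyano group and a hydrogen pass from one small molecule onto an alkyne, and what does the transition state look like?

Let us begin where the forecaster began, with nothing but the structures in view. The forecaster thought of the step as a group transfer onto the alkyne. Partner A is `N#[C:2][CH:9](O)[CH2:1]N`, which bears C1, C2, H1 and C9, and partner B is `[CH:3]#[C:5]C`, which bears C3 and C5.

Take the drawings slowly, atom by atom. On partner A, C9 carries the hydroxyl group and the cyano carbon C2. Its neighbour C1 carries the amino group and the hydrogen H1. On partner B, C5 is the internal alkyne carbon, which bears the methyl group, and C3 is the terminal alkyne carbon. The cyano carbon C2 moves from C9 to C5, and H1 moves from C1 to C3. So C5-C2 and C3-H1 are the new bonds, while C2-C9 and H1-C1 are lost. C9-C1 rises to a double bond, which carries the hydroxyl and amino groups at its two ends. The triple bond C5-C3 ends as a double bond, and C5 now holds both the methyl and the cyano group. The reacting atoms C3, H1, C1, C9, C2 and C5 form a ring of six atoms at the transition state.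

Now follow the reasoning from there. The forecaster pictured a carbon migrating across this ring in the way a hydrogen might. It reasoned that carbon migration of this kind should cost more than a simple hydrogen shift. The forecaster thought the cyano group should help somewhat, since its pi system could delocalize charge at the migrating carbon. It reasoned that the hydroxyl and amino groups should stabilize the emerging double bond. The forecaster judged the overall exchange of bonds to be roughly thermoneutral. It concluded that the transition state should be central. The forecaster expected C2-C9 to be stretched well beyond its normal length at that point. It also guessed a length for the forming C3-H1, and it put a figure on the barrier.

Now for the calculation, beginning with the energy. Barriers are counted from the separated molecules; unless something else is named they are given in electronic energy, in the gas phase, at M06-2X/def2-TZVP//B3LYP-D3(BJ)/def2-SVP. How high is the climb, then? The barrier in electronic energy above the separated molecules in the gas phase, always with the saddle point and the minima on both sides as optimised at B3LYP-D3(BJ)/def2-SVP, comes to 49.8 kcal/mol at B3LYP-D3(BJ)/def2-SVP, 63.1 kcal/mol at ωB97M-V/def2-TZVP and 62.8 kcal/mol at M06-2X/def2-TZVP. The blind forecast of 56.0 kcal/mol for the barrier in electronic energy above the separated molecules at M06-2X/def2-TZVP//B3LYP-D3(BJ)/def2-SVP in the gas phase came out 6.8 kcal/mol too low.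

Next we can walk round the ring, one changing bond at a time, starting on the alkyne side. There the optimised path has C3-H1 measuring 1.10 Å at the product end of the path and C3-H1 measuring 1.43 Å at the transition state. The forecast of 1.50 Å for C3-H1 came out 0.07 Å too long, which counts as a hit.

Stay with the same hydrogen and look at the atom it is leaving. On that side the path has H1-C1 measuring 1.10 Å at the reactant end of the path and H1-C1 measuring 1.23 Å at the transition state.

Then comes the carbon that moves, which has two bonds to watch. Its new link to the alkyne appears as C5-C2 measuring 1.44 Å at the product end of the path and C5-C2 measuring 1.79 Å at the transition state. Its old link shows C2-C9 measuring 1.48 Å at the reactant end of the path and C2-C9 measuring 1.57 Å at the transition state. The forecast of 2.10 Å for C2-C9 came out 0.53 Å too long.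

Lengths give you the shape of the ring, and bond orders and charges give you the electrons. Charges are IAO charges and bond orders are Wiberg bond orders in the IAO basis, at B3LYP-D3(BJ)/def2-SVP. Start with the two partners as wholes: partner B has given up 0.04 e of charge at the transition state, and partner A has taken up 0.04 e of charge at the transition state.

Now compare the bonds that are being made and lost. The bond order of C5-C2 at the transition state, 0.57, is larger than that of C3-H1, 0.33, and the bond order of H1-C1 at the transition state, 0.60, is smaller than that of C2-C9, 0.87. The two carbon pairs that stay bonded throughout appear as C9-C1 with a bond order of 1.03 at the transition state and C5-C3 with a bond order of 2.23.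

How far has each bond come? For the two bonds to the hydrogen, C3-H1 has made 36% of its change in bond order, and H1-C1 has made 36% of its change in bond order. For the two bonds to the moving carbon, C5-C2 has made 53% of its change in bond order, and C2-C9 has made 14% of its change in bond order. Along the path C5-C2 changes before C2-C9, and along the path the bonds change in one stage. On average the four forming and breaking bonds stand at 35% of their change in bond order at the transition state. The blind forecast that the transition state would be central does not hold: the transition state is early.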